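Both members carry the same reacting core, a three-membered ring of two carbons and one nitrogen. The aziridin-2-yl member starts as `C1N[C@H]1[C@H:5]1C[NH:8]1` and the methoxymethyl member as `COC[C@H:5]1C[NH:8]1`. In each, C5 is a ring carbon that bears H5, and N8 is the ring nitrogen bonded directly to C5.

What must happen can be read from the drawn products, `C1N[C@H]1[C-:5]1C[NH2+:8]1` and `COC[C-:5]1C[NH2+:8]1`. The bond C5-H5 breaks and the bond N8-H5 forms. H5 crosses one edge of the ring, C5 is drawn with a negative formal charge, and N8 with a positive one.

Where does the one change sit? The varied group stands on C5 itself, the atom that gives up H5, and one bond away from N8. In one member it is a second three-membered nitrogen ring, joined to C5 through one of its ring carbons. In the other it is a methylene group that carries a methoxy group, which puts the oxygen two bonds from C5.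

What would one expect from this? The forecaster reasoned that the group on C5 could act only by supporting the negative charge on C5 and by approaching the positive nitrogen. It thought that the oxygen's pull would be weakened by the methylene group between. The forecaster argued that the directly attached ring carbon would draw density away from C5, and that the ring nitrogen beyond it would add to that pull. It reasoned that this nitrogen's lone pair would be the better partner for the positive N8. The forecaster expected the aziridin-2-yl member to have the lower barrier, with a gap between the two members.

Before any energy, the convention: energies are given in electronic energy at ωB97M-V/def2-TZVP//B3LYP-D3(BJ)/def2-SVP in the gas phase, unless something else is named, and a barrier is counted from the minimum at the reactant end of the path. On the order of the two members, the blind forecast that the aziridin-2-yl member would have the lower barrier does not hold: the barrier in electronic energy above the minimum at the reactant end of the path at ωB97M-V/def2-TZVP//B3LYP-D3(BJ)/def2-SVP in the gas phase for the methoxymethyl member, 63.6 kcal/mol, is lower than that for the aziridin-2-yl member, 64.9 kcal/mol.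

How wide is the separation? The barrier in electronic energy above the minimum at the reactant end of the path at ωB97M-V/def2-TZVP//B3LYP-D3(BJ)/def2-SVP in the gas phase of the methoxymethyl member lies 1.3 kcal/mol below that of the aziridin-2-yl member. The blind forecast of 2.0 kcal/mol for the gap by which the aziridin-2-yl member would lie below the other, both barriers taken in electronic energy above the minimum at the reactant end of the path at ωB97M-V/def2-TZVP//B3LYP-D3(BJ)/def2-SVP in the gas phase, came out 3.3 kcal/mol too large.

Does the geometry's own level say something on the two climbs? There the first member shows a 65.1 kcal/mol barrier in electronic energy above the minimum at the reactant end of the path at B3LYP-D3(BJ)/def2-SVP in the gas phase for the aziridin-2-yl member. The second member shows a 64.0 kcal/mol barrier in electronic energy above the minimum at the reactant end of the path at B3LYP-D3(BJ)/def2-SVP in the gas phase for the methoxymethyl member.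

Now the saddle points. As a matter of definition, by bond order is meant the Wiberg bond order in the IAO basis, at B3LYP-D3(BJ)/def2-SVP. For the two bonds to H5, the two members are about the same in the mean share of their change in bond order that the two forming and breaking bonds have made, the share of its change in bond order that N8-H5 has made, the share of its change in bond order that C5-H5 has made and the synchronicity, all at the transition state. As for the place along the path, the transition state is central in both members.

Where does the step end? The reaction energy in electronic energy between the minima at the two ends of the path at ωB97M-V/def2-TZVP//B3LYP-D3(BJ)/def2-SVP in the gas phase for the aziridin-2-yl member, 46.9 kcal/mol, and that for the methoxymethyl member, 46.5 kcal/mol, are about the same.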